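`C[c:2]1o[c:8](N)[n:1][cH:4]1`

I start with the small ring where it all happens. It has three atoms: C2, C8 and the oxygen that already joins them. C2 and C8 are the two carbons flanking the ring oxygen in `C[c:2]1o[c:8](N)[n:1][cH:4]1`. C2 carries the methyl group. C8 carries the amino group. In the reactant they have no bond to each other; they sit across the five-membered ring, linked on one side through the oxygen and on the other through C4 and N1.

Now the product, `C[C:2]12O[C:8]1(N)[N:1]=[CH:4]2`. C8-C2 forms. That one new bond cuts the five-membered ring into two fused rings: a three-membered ring of C2, C8 and oxygen, and a four-membered ring of C2, C4, N1 and C8. I check the rest of the drawing. C2-C4 drops to a single bond. C4-N1 rises to a double bond. C8-N1 drops to a single bond. So the count is four changing bonds, and only one of them is new. No atom leaves, no hydrogen moves. It is an isomerisation inside one ring.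

My questions, then. How high is the climb to the saddle point? Where on the path does the transition state lie? How long is C8-C2 there, and how much of a bond is it? And what does the molecule look like further on, toward the product end?

I need conventions before any value. For the bonding measures, the bond orders are of Wiberg's kind, in the IAO basis and the charges are IAO charges. For energies, what follows is electronic energy at B3LYP-D3(BJ)/def2-SVP in the gas phase wherever nothing else is named, with each barrier counted from the minimum at the reactant end of the path.

One more thing about the overall form of the route. Is there a resting place somewhere between the two structures? The calculation gives a plain reply: the path has a single stage.

I walk to the top. The thing to watch is the distance across the ring between the methyl-bearing carbon and the amino-bearing carbon. The calculation finds that at 38% of the stretch of the path in which the bonds change the electronic energy at B3LYP-D3(BJ)/def2-SVP in the gas phase is 89.9 kcal/mol above the minimum at the reactant end of the path, with C8-C2 at 1.73 Å (bond order 0.47). And where is the saddle point? By the calculation, the transition state lies at 38% of the stretch of the path in which the bonds change. As for its character, judged by how far the bond changes have come, the transition state is central.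

I stay with the new bond for a moment. Where does it cross the midpoint of its own change? By the calculation, C8-C2 is half changed at 40% of the stretch of the path in which the bonds change.

Next I move on past the top, toward the bicyclic product. I keep my eye on the same two carbons and on the energy. The calculation shows that at 71% of the stretch of the path in which the bonds change the electronic energy at B3LYP-D3(BJ)/def2-SVP in the gas phase is 85.7 kcal/mol above the minimum at the reactant end of the path, with C8-C2 at 1.60 Å (bond order 0.75).

Now I commit to the height of the climb. Along this path the calculation gives a barrier of 89.9 kcal/mol in electronic energy above the minimum at the reactant end of the path at B3LYP-D3(BJ)/def2-SVP in the gas phase. On the same geometries, the second treatment gives a barrier of 86.6 kcal/mol in electronic energy above the minimum at the reactant end of the path at ωB97M-V/def2-TZVP//B3LYP-D3(BJ)/def2-SVP in the gas phase.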